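Two small molecules meet here, and the groups around their reacting atoms can be read straight from the drawings. One reactant is `[CH:9]#[N+:5][NH-:4]`, a chain of three heavy atoms: C9 carries one hydrogen and is triply bonded to N5, N5 bears the formal positive charge, and N4 bears one hydrogen and the formal negative charge. The other reactant is `C[C:1]#[C:3]c1ccoc1`, an alkyne whose carbon C1 carries a methyl group and whose carbon C3 carries a furan ring, attached through a ring carbon that is bonded to no oxygen. The two alkyne carbons carry no hydrogen. C9 and N4 are the ends of the chain and N5 stands between them, so a five-membered ring results whichever way the chain lies across the alkyne.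

That gives a fork with two orientations. On path 1, `[CH:9]#[N+:5][NH-:4].C[C:1]#[C:3]c1ccoc1>>C[c:1]1[cH:9][n:5][nH:4][c:3]1-c1ccoc1`, C9-C1 forms and N4-C3 forms, and the product is `C[c:1]1[cH:9][n:5][nH:4][c:3]1-c1ccoc1`. In this ring the nitrogen with its hydrogen is bonded to the furan-bearing carbon, and the former C9 is bonded to the methyl-bearing carbon. On path 2, `[CH:9]#[N+:5][NH-:4].C[C:1]#[C:3]c1ccoc1>>C[c:1]1[nH:4][n:5][cH:9][c:3]1-c1ccoc1`, C9-C3 forms and N4-C1 forms, and the product is `C[c:1]1[nH:4][n:5][cH:9][c:3]1-c1ccoc1`. In this ring the same nitrogen is bonded to the methyl-bearing carbon, and the former C9 is bonded to the furan-bearing carbon. The two products are isomers, and the furan ring is unchanged in both.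

The forecaster reasoned that C9 would be the nucleophilic end of the chain. It reasoned that the alkyne would be the electron-poorer reactant. It thought that conjugation with the furan ring would put the larger coefficient of the empty alkyne orbital on C1. The forecaster argued that the best orbital match would pair C9 with C1 and N4 with C3. The approach of C9 to the ring-bearing C3 was thought to be a slight further handicap for path 2. The forecaster expected that path 1 would have the lower barrier.

The level is ωB97M-V/def2-TZVP//B3LYP-D3(BJ)/def2-SVP in the gas phase, the energies are given in electronic energy and a barrier is counted from the separated molecules, unless something else is named. The blind forecast that path 1 would have the lower barrier does not hold: the barrier in electronic energy above the separated molecules at ωB97M-V/def2-TZVP//B3LYP-D3(BJ)/def2-SVP in the gas phase on path 2, 11.6 kcal/mol, and that on path 1, 11.6 kcal/mol, are about the same. In the calculation, the barrier in electronic energy above the separated molecules at ωB97M-V/def2-TZVP//B3LYP-D3(BJ)/def2-SVP in the gas phase of path 1 and that of path 2 lie 0.0 kcal/mol apart, which counts as about the same. Path 2 and path 1 lie too close to name a winner.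

The two saddle points can now be taken one question at a time. At each of them the reacting atoms form a ring of five atoms: C9, N5, N4, C1 and C3. By bond order is meant the Wiberg bond order in the IAO basis, by charge the IAO charge, at B3LYP-D3(BJ)/def2-SVP. How far along the path do these structures stand? The transition state is early in both paths. Does one of the two forming bonds run ahead on either path? C9-C1 and N4-C3 are about equally far along at the transition state of path 1, and at the transition state of path 2, C9-C3 and N4-C1 are about equally far along. The two paths are about the same in the mean share of their change in bond order that the two forming bonds have made, the charge on C9, the charge on N4 and the synchronicity, all at the transition state.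

The charges on the two alkyne carbons come next. Path 1 shows a charge of -0.05 e on C1 at the transition state of path 1 and a charge of -0.06 e on C3. Path 2 shows a charge of -0.01 e on C1 at the transition state of path 2 and a charge of -0.09 e on C3.

Turning to the two finished rings, the reaction energy in electronic energy between the separate, relaxed molecules of the two sides at ωB97M-V/def2-TZVP//B3LYP-D3(BJ)/def2-SVP in the gas phase on path 2, -108.8 kcal/mol, and that on path 1, -107.9 kcal/mol, are about the same. For comparison, the barrier in electronic energy above the separated molecules at B3LYP-D3(BJ)/def2-SVP in the gas phase on path 2, 9.0 kcal/mol, and that on path 1, 8.4 kcal/mol, are about the same.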